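When a thiocarbonyl compound meets a cyclic diene, do its carbon and its sulfur bond in one movement, or does one end lead the other? The step as drawn is `N#C[C:9]1=[CH:6]C[CH:4]=[CH:8]1.C[C:3](C1CC1)=[S:5]>>C[C@@:3]1(C2CC2)[C@H:4]2C[C@H:6]([C:9](C#N)=[CH:8]2)[S:5]1`. As drawn, from left to right, this step is a hetero-Diels-Alder reaction of a diene with a thiocarbonyl compound. Partner A is `N#C[C:9]1=[CH:6]C[CH:4]=[CH:8]1`, which bears C4, C6, C8 and C9, and partner B is `C[C:3](=[S:5])C1CC1`, which bears C3 and S5.

Partner A is a five-membered ring with two double bonds, C9-C6 and C4-C8, and a methylene carbon links C6 to C4. The cyano group stands on C9, next to C6, and C8 carries a hydrogen. Partner B has C3 double-bonded to S5, and C3 bears a methyl group and a cyclopropyl group. Two bonds form: C4-C3 and C6-S5. C3-S5 drops to a single bond. C9-C6 drops to a single bond, C4-C8 drops to a single bond, and C8-C9 rises to a double bond. In the product a new six-membered ring holds C3, C4, C8, C9, C6 and S5.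

How far has each forming bond come at the saddle point, and where does that structure lie between reactant and product? The reacting atoms form a ring of six atoms there, and the arrangement is endo, with the cyclopropyl group as reference. The optimised structure has C4-C3 at 2.29 Å and C6-S5 at 2.43 Å at the transition state. These contacts end as bonds with a C4-C3 distance of 1.58 Å at the product end of the path and a C6-S5 distance of 1.88 Å. Bond orders are Wiberg bond orders in the IAO basis and charges are IAO charges, at B3LYP-D3(BJ)/def2-SVP. In these terms, C4-C3 stands at 36% of its change in bond order at the transition state, and C6-S5 stands at 41% of its change in bond order. The bond order of C4-C3 at the transition state, 0.34, and that of C6-S5, 0.38, are about the same. Along the path C6-S5 and C4-C3 change together, and along the path the bonds change in one stage. The structure carries a synchronicity of 0.94 at the transition state. Within the ring of partner A, the calculation has a bond order of 1.37 for C9-C6 at the transition state, a bond order of 1.47 for C4-C8 and a bond order of 1.32 for C8-C9. As for the position on the path, the two forming bonds have made 38% of their change in bond order on average, and this is an early transition state.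

Which partner gives electrons at this point? Partner A has given up 0.08 e of charge at the transition state, and partner B has taken up 0.08 e of charge at the transition state.

How high is the barrier? The level is ωB97M-V/def2-TZVP//B3LYP-D3(BJ)/def2-SVP in the gas phase, the energies are given in enthalpy and a barrier is counted from the separated molecules, unless something else is named. On that footing the calculation gives a 12.4 kcal/mol barrier above the separated molecules, in enthalpy at ωB97M-V/def2-TZVP//B3LYP-D3(BJ)/def2-SVP in the gas phase.

What does it cost to bend each partner into shape? The electronic distortion energy of partner A at B3LYP-D3(BJ)/def2-SVP in the gas phase, 14.1 kcal/mol, is larger than that of partner B, 9.4 kcal/mol. The 14.1 kcal/mol of electronic energy to distort partner A, the 9.4 kcal/mol of electronic energy to distort partner B and the electronic interaction energy of -17.5 kcal/mol between them add up to the barrier of 6.0 kcal/mol in electronic energy above the separated molecules at B3LYP-D3(BJ)/def2-SVP in the gas phase.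

Where does the step end? The computed path closes with a reaction energy that comes to -22.5 kcal/mol between the separate, relaxed molecules of the two sides, in enthalpy at ωB97M-V/def2-TZVP//B3LYP-D3(BJ)/def2-SVP in the gas phase.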